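Consider first what a forecaster had in hand for this case: the structures of the two molecules, the bonds that change, the level, the medium and the question asked. It had no number of the calculation, so every energy, distance and bond order at the saddle point lay outside its view. The step as drawn is `C[C:3]#[N+:2][CH2-:7].CCO[C:9]1=[CH:6]CCC1>>CCO[C@@:9]12CCC[C@@H:6]1[CH2:7][N:2]=[C:3]2C`. The step drawn here, read from left to right, is a 1,3-dipolar cycloaddition of a nitrile ylide to an alkene. Partner A is `[CH2-:7][N+:2]#[C:3]C`, which bears N2, C3 and C7, and partner B is `CCO[C:9]1=[CH:6]CCC1`, which bears C6 and C9.

The drawing can be read without any computation. In partner A, N2 is bonded to both C3 and C7. C3 carries the methyl group, and C7 is the methylene end of the molecule. Partner B is built on a five-membered ring. The double bond of that ring joins C9 and C6, and C9 carries the ethoxy group through its oxygen. C3-C9 and C7-C6 are the two bonds that form, C9-C6 drops to a single bond, and N2-C3 drops from a triple to a double bond. The product holds two five-membered rings that share one bond. What the drawing leaves open is how high the passage lies, how long the two forming bonds are at the saddle point, and where along the path that point falls.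

The forecaster reasoned from these features toward a barrier, two distances and a position for the transition state. The forecaster judged that partner B would be electron rich through its oxygen and a poor electronic match for partner A. It reasoned that the frontier gap would be wide. It reasoned that joining C3 to C9 would bring the electrophilic end of partner A to the carbon that the oxygen would leave least nucleophilic, but it was probably mistaken about C3, since the nitrile carbon of a simple nitrile ylide is usually the nucleophilic end. The forecaster also thought that C9 would become a quaternary centre carrying the ethoxy group. The forecaster concluded that these points would push the barrier up.

For the geometry, the forecaster expected the bond able to draw on the oxygen lone pair to be the leading one. The forecaster reasoned that positive character would build at C9 as C7 approached C6 and that the ethoxy oxygen would stabilise it. The forecaster expected C7-C6 to be the shorter of the two distances at the transition state and C3-C9 to be the longer. The forecaster concluded that the transition state would be central because the step should be exothermic but sluggish with neither bond far advanced.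

The first question put to the calculation concerns the energy of the passage. Unless the sentence names something else, read every energy as electronic energy at PBE0-D3(BJ)/def2-TZVP on geometries from B3LYP-D3(BJ)/def2-SVP in the gas phase and every barrier as measured from the complex of the two partners. What does it cost to bring the two partners to their shapes at the saddle point? The electronic distortion energy of partner B at B3LYP-D3(BJ)/def2-SVP in the gas phase, 7.7 kcal/mol, is smaller than that of partner A, 13.6 kcal/mol. Against that stands an electronic interaction energy of -13.1 kcal/mol between the two distorted partners at the transition state at B3LYP-D3(BJ)/def2-SVP in the gas phase. The 13.6 kcal/mol of electronic energy to distort partner A, the 7.7 kcal/mol of electronic energy to distort partner B and the electronic interaction energy of -13.1 kcal/mol between them add up to the barrier of 8.2 kcal/mol in electronic energy above the separated molecules at B3LYP-D3(BJ)/def2-SVP in the gas phase. The step then faces a barrier of 14.3 kcal/mol at PBE0-D3(BJ)/def2-TZVP//B3LYP-D3(BJ)/def2-SVP in the gas phase, in electronic energy, above the complex of the two partners. The blind forecast of 21.0 kcal/mol for the barrier in electronic energy above the complex of the two partners at PBE0-D3(BJ)/def2-TZVP//B3LYP-D3(BJ)/def2-SVP in the gas phase lies 6.7 kcal/mol over the calculated value. The whole step, from one end to the other, comes with a reaction energy of -67.0 kcal/mol at PBE0-D3(BJ)/def2-TZVP//B3LYP-D3(BJ)/def2-SVP in the gas phase, in electronic energy, between the minima at the two ends of the path.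

Distances are the next matter. The saddle point carries a single imaginary frequency of 403i cm-1. The optimised structure has a C3-C9 distance of 2.33 Å at the transition state. The forecast of 2.55 Å for C3-C9 is 0.22 Å longer than the calculated value. At the other forming bond the calculation has a C7-C6 distance of 2.55 Å. The forecast of 2.15 Å for C7-C6 is 0.40 Å shorter than the calculated value. The path ends with a C3-C9 distance of 1.54 Å at the product end of the path and a C7-C6 distance of 1.55 Å.

A second measure of the saddle point belongs beside these distances. The bond orders are of Wiberg's kind, in the IAO basis and the charges are IAO charges, at B3LYP-D3(BJ)/def2-SVP. For the two forming bonds, the bond order of C3-C9 at the transition state, 0.24, and that of C7-C6, 0.24, are about the same. Elsewhere in the reacting atoms the saddle point has a C9-C6 bond order of 1.54 at the transition state and a C7-N2 bond order of 1.42. The flow of charge between the molecules comes in here as well: partner A has given up 0.08 e of charge at the transition state, and partner B has taken up 0.08 e of charge at the transition state.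

What remains is how far the two forming bonds have come. C3-C9 has made 26% of its change in bond order at the transition state, and C7-C6 has made 24% of its change in bond order. The two forming bonds have made 25% of their change in bond order on average. The blind forecast that the transition state would be central does not hold: the saddle point is early.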